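The cyclopropyl member: `CO[C:6]([O:2][C@@H:9](C1CC1)[CH:4]=[CH2:7])=[CH2:8]>>CO[C:6](=[O:2])[CH2:8][CH2:7]/[CH:4]=[CH:9]/C1CC1`. The isopropoxy member: `CO[C:6]([O:2][C@@H:9](OC(C)C)[CH:4]=[CH2:7])=[CH2:8]>>CO[C:6](=[O:2])[CH2:8][CH2:7]/[CH:4]=[CH:9]/OC(C)C`. One class holds both reactions shown: taken from left to right as drawn, either one is a Claisen-type [3,3]-sigmatropic rearrangement of an allyl vinyl or allyl aryl ether, sulfide or amine.

Both reactions have the same chain of six atoms on the left-hand side, C8, C6, O2, C9, C4 and C7 in that sequence, with a methoxy group on C6 and a double bond at each end of the chain, one between C8 and C6 and one between C4 and C7. On the right-hand side of both stands a methyl ester, with C6 as its carbonyl carbon and O2 as its carbonyl oxygen, carrying an open carbon chain that runs from C8 to an alkene ending at C9. The bond C8-C7 forms, and O2-C9 breaks. C6-O2 rises to a double bond, and C9-C4 rises to a double bond. C8-C6 drops to a single bond, and C4-C7 drops to a single bond. The one group that is changed stands on C9: in the cyclopropyl member it is a cyclopropyl ring joined to C9 through a ring carbon, and in the isopropoxy member an isopropoxy group joined to C9 through its oxygen. On the left-hand side C9 carries this group beside its bonds to O2 and C4, so the group sits on an atom whose bonds change. On the right-hand side the group is again on C9, at one end of the new double bond.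

The level B3LYP-D3(BJ)/def2-SVP and the gas phase are common to the four reaction energies; structures are not part of the comparison: reactants and products are those of B3LYP-D3(BJ)/def2-SVP, and so are the harmonic frequencies; lower means more negative or less positive, and a lower member is named only where the two differ by more than 1.0 kcal/mol; a reaction energy is, for both members, the difference between the reactant and the product, each at its lowest located minimum, left-hand side subtracted from right-hand side; the conditions behind a free energy are an ideal gas at 1 atm for each molecule, and 298.15 K. In electronic energy the reaction energy of the cyclopropyl member is -36.7 kcal/mol and that of the isopropoxy member -35.9 kcal/mol: a difference of 0.8 kcal/mol, too close to call. The cyclopropyl member's reaction energy in free energy amounts to -37.0 kcal/mol, the isopropoxy member's to -34.9 kcal/mol; the difference comes to 2.1 kcal/mol, and the lower value belongs to the cyclopropyl member. Subtracting the cyclopropyl member's reaction energy from the isopropoxy member's gives the energy of a formal exchange: the isopropoxy member's reaction forwards, the cyclopropyl member's backwards. Between electronic energy and free energy the shifts in reaction energy are -0.3 kcal/mol for the cyclopropyl member, +1.0 kcal/mol for the isopropoxy member: the difference goes from +0.8 kcal/mol to +2.1 kcal/mol, a change of 1.3 kcal/mol. For this class the count runs over 1,477 pairs, which draw on 1,515 reactions: a pair's difference changes by a median of 0.6 kcal/mol, against 0.7 kcal/mol for a reaction energy alone, both as sizes; in eight pairs out of ten the change is 1.2 kcal/mol or less; of 1,083 pairs with a lower member in electronic energy, that member is still the lower in free energy in 939, the other one in none, and the call is too close in 144; the pairs counted for the class include this pair. Given a further pair from this class, the difference in free energy can be put equal to the one in electronic energy, a rule that is off by 1.2 kcal/mol or less eight times out of ten; of the 1,083 ranked pairs the ranking survives in 939; single reaction energies are shifted more, but less than twice as much: 0.7 kcal/mol against 0.6 kcal/mol in the median; whether the harmonic treatment is right in itself, these counts do not say. This pair: a change of 1.3 kcal/mol in the difference, outside the 1.2 kcal/mol that covers eight pairs in ten; in electronic energy no lower member can be named, while in free energy the cyclopropyl member lies lower.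

How often such an estimate holds was counted on some computed cases of the class; for further cases it may hold less often.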